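`O=C1C=CC(=O)[CH:12]=[C:5]1Cl.FC(F)(F)[C:4](=[O:3])[O:9][OH:10]`
`O=C1C=C(Cl)C(=O)[CH:7]=[CH:6]1.FC(F)(F)[C:4](=[O:3])[O:9][OH:10]`

What can be read off the drawings before any number is asked for? The quinone `O=C1C=CC(=O)C(Cl)=C1` is a six-membered ring with two carbonyl groups and two ring double bonds between them. One double bond joins C5 and C12: C5 carries the chlorine, C12 a hydrogen. The other joins C6 and C7, and each of these carries only a hydrogen. All four carbons sit next to a carbonyl carbon. The partner is the peracid `FC(F)(F)[C:4](=[O:3])[O:9][OH:10]`, with a trifluoromethyl group on C4 and the chain O9, O10, H10 hanging from it.

Which bonds must change? On path 2, written out as `O=C1C=CC(=O)[CH:12]=[C:5]1Cl.FC(F)(F)[C:4](=[O:3])[O:9][OH:10]>>O=C1C=CC(=O)[C@H:12]2[C@:5]1(Cl)[O:10]2.FC(F)(F)[C:4]([OH:3])=[O:9]`, the bonds C5-O10 and C12-O10 form, and the epoxide `O=C1C=CC(=O)[C@@:5]2(Cl)[O:10][C@@H:12]12` keeps the chlorine on a ring carbon of the new oxirane. On path 1 the bonds C6-O10 and C7-O10 form, giving `O=C1C=C(Cl)C(=O)[C@@H:7]2[O:10][C@H:6]12`. The rest is common to both. O10-O9 breaks, O10-H10 breaks, H10-O3 forms, and the acid `O=C(O)C(F)(F)F` leaves.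

What would one say from the drawings alone? The forecaster pictured an electrophilic transfer of oxygen, which should go best to the double bond with the greater electron density. It reasoned that the chlorine would act mainly by pulling density out of its double bond, and that its lone-pair donation would count for little. The forecaster thought that the chlorine would also stand in the way of the incoming oxygen. The forecaster expected that path 1 would have the lower barrier.

To test that, a convention for the energies has to be fixed: what follows is electronic energy at ωB97M-V/def2-TZVP on geometries from B3LYP-D3(BJ)/def2-SVP in the gas phase wherever nothing else is named, with each barrier counted from the separated molecules. On the barriers, the blind forecast that path 1 would have the lower barrier does not hold: the barrier in electronic energy above the separated molecules at ωB97M-V/def2-TZVP//B3LYP-D3(BJ)/def2-SVP in the gas phase on path 2, 26.4 kcal/mol, and that on path 1, 25.7 kcal/mol, are about the same. For the gap itself, the barrier in electronic energy above the separated molecules at ωB97M-V/def2-TZVP//B3LYP-D3(BJ)/def2-SVP in the gas phase of path 1 and that of path 2 lie 0.7 kcal/mol apart, which counts as about the same.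

Do the products tell the two paths apart? In the calculation, the reaction energy in electronic energy between the separate, relaxed molecules of the two sides at ωB97M-V/def2-TZVP//B3LYP-D3(BJ)/def2-SVP in the gas phase on path 2, -46.9 kcal/mol, and that on path 1, -47.1 kcal/mol, are about the same.

What, then, differs at the saddle points? A measure is needed for this: charges are IAO charges and bond orders are Wiberg bond orders in the IAO basis, at B3LYP-D3(BJ)/def2-SVP. As to position, the transition state is early in both paths. For what is shared, the two paths are about the same in the share of its change in bond order that H10-O3 has made, the share of its change in bond order that O10-H10 has made, the share of its change in bond order that O10-O9 has made, the charge on O10, the charge on H10, the charge on O9 and the charge on O3, all at the transition state.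

That leaves the two new bonds to carbon. How far has each come on path 2? There C5-O10 has covered 24% of the way to its product bond order at the transition state of path 2, while C12-O10 has covered 46% of the way to its product bond order. The optimised structure settles their order: at the transition state of path 2, C5-O10 is less advanced than C12-O10. And on path 1? Here C6-O10 has covered 38% of the way to its product bond order at the transition state of path 1, and C7-O10 has covered 37% of the way to its product bond order. Set side by side, C6-O10 and C7-O10 are about equally far along at the transition state of path 1.

Where does the proton stand meanwhile? On path 2, at the transition state of path 2, O10-O9 is further along than O10-H10, and H10-O3 and O10-H10 are about equally far along at the transition state of path 2. On path 1, at the transition state of path 1, O10-H10 is less advanced than O10-O9, and at the transition state of path 1, H10-O3 and O10-H10 are about equally far along.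

What charge do the attacked carbons carry? Path 2 shows a charge of 0.01 e on C5 at the transition state of path 2 and a charge of -0.07 e on C12. Path 1 shows a charge of -0.06 e on C6 at the transition state of path 1 and a charge of -0.07 e on C7.

Does the verdict hang on the level of the energies? At the level of the geometries, the barrier in electronic energy above the separated molecules at B3LYP-D3(BJ)/def2-SVP in the gas phase on path 2, 13.3 kcal/mol, and that on path 1, 13.8 kcal/mol, are about the same. On the fork as a whole, path 1 and path 2 lie too close to name a winner.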